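Two substituents sit on the reacting chain of `CC/[CH:2]=[C:4](\F)[CH+][CH:7]=[CH2:1]>>CC[C@H:2]1[CH2:1][CH+:7]C=[C:4]1F`: an ethyl group on C2 and a fluorine atom on C4. As drawn, from left to right, this step is a 4 pi electrocyclic ring closure of a pentadienyl cation. The open-chain cation `[CH2:1]=[CH:7][CH+]/[C:4](F)=[CH:2]/CC` has a backbone of five carbon atoms, running C2, C4, an unlabelled carbon, C7 and C1. C2 carries the ethyl group and one hydrogen, and C4 carries the fluorine atom and no hydrogen. The unlabelled carbon between C4 and C7 bears one hydrogen and, as drawn, the formal positive charge. C7 carries one hydrogen, and C1 is a bare methylene end with no substituent. The two drawn double bonds, C4-C2 and C1-C7, stand one on each side of the cationic carbon. As drawn, the ethyl group and the fluorine atom lie on the same side of the C4-C2 double bond.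

C2 and C1 are the two ends of the backbone, and the new bond C1-C2 forms between them. In the same step, C1-C7 drops to a single bond and C4-C2 drops to a single bond. No bond breaks in this step as drawn, and the carbon-fluorine bond and the bonds of the ethyl group stay in place. The product `CC[C@H:2]1[CH2:1][CH+:7]C=[C:4]1F` is a ring of five carbon atoms, closed by C1-C2. In it, C2 is a stereocentre bearing the ethyl group, C1 is a ring methylene, C7 bears the formal positive charge, and the one drawn double bond joins the unlabelled carbon to C4, which still bears the fluorine atom.

Both barriers are electronic energies in the gas phase, counted from the reactant at its lowest located minimum, on geometries from B3LYP-D3(BJ)/def2-SVP. From B3LYP-D3(BJ)/def2-SVP to ωB97M-V/def2-TZVP this step's barrier goes from 14.3 kcal/mol to 11.5 kcal/mol: by -2.8 kcal/mol. In its class, 87 steps computed alike, the same change comes to -2.1 kcal/mol in the median and to between -4.3 kcal/mol and -0.3 kcal/mol in eight of ten: this step lies inside that span. For a next step of this class computed alike: add the class's median to the barrier at B3LYP-D3(BJ)/def2-SVP and allow for 2.2 kcal/mol: in eight of ten or more of these steps the sum lay that near the barrier at ωB97M-V/def2-TZVP. This step's own sum, 12.2 kcal/mol, misses its barrier at ωB97M-V/def2-TZVP by 0.7 kcal/mol: within the allowance; with nothing added the two barriers lie 2.8 kcal/mol apart; this step is one of the 87 steps counted.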